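`CC(=O)O[C:6]1=[CH:3][CH:8]=[CH:7][CH2:5][S:4]1>>CC(=O)O[C:6](/[CH:3]=[CH:8]\[CH:7]=[CH2:5])=[S:4]`

`COC(=O)[C:6]1=[CH:3][CH:8]=[CH:7][CH2:5][S:4]1>>COC(=O)[C:6](/[CH:3]=[CH:8]\[CH:7]=[CH2:5])=[S:4]`

Taken from left to right as drawn, each of the two reactions is a six-electron ring opening of a 2H-thiopyran, in which the bond from sulfur to the saturated ring carbon breaks, to an open-chain thiocarbonyl compound with a cis middle double bond.

Both reactions share the same ring atoms and the same bond changes, and they differ in the group on C6. On the left-hand side of each stands a six-membered ring of one sulfur and five carbons. In it, S4 is bonded to C6 and to the methylene carbon C5, C5 to C7, C7 to C8, C8 to C3, and C3 to C6; the two ring double bonds are C3-C6 and C7-C8. On the right-hand side of each stands an open chain, with S4 on C6 at one end and C5 as a methylene at the other. The S4-C5 bond is gone. S4-C6 rises to a double bond, C5-C7 rises to a double bond, and C8-C3 rises to a double bond. C3-C6 drops to a single bond, and C7-C8 drops to a single bond. The acetoxy member carries its group on C6 through the group's single-bonded oxygen, the methoxycarbonyl member through the group's carbonyl carbon. On the left-hand side that group stands on a ring carbon next to S4, with C5 two bonds from C6 through S4. On the right-hand side it stands on the thiocarbonyl carbon.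

Lower means further towards the negative; at 1.0 kcal/mol or less apart, two reaction energies are too close to call; structures are not part of the comparison: reactants and products are those optimised at B3LYP-D3(BJ)/def2-SVP for both levels; gas phase and electronic energy are common to the four reaction energies; for both members the reaction energy is taken between the reactant and the product, each at its lowest located minimum, right-hand side less left-hand side.

At M06-2X/def2-TZVP the acetoxy member shows a reaction energy of 13.3 kcal/mol, the methoxycarbonyl member one of 24.2 kcal/mol: a difference of 10.9 kcal/mol, and the acetoxy member lies lower.

At ωB97M-V/def2-TZVP, 14.1 kcal/mol is computed as the reaction energy of the acetoxy member, 25.3 kcal/mol as that of the methoxycarbonyl member; the acetoxy member's reaction energy is the lower of the two, by 11.2 kcal/mol.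

The methoxycarbonyl member's reaction energy less the acetoxy member's equals the energy of an exchange on paper, in which the methoxycarbonyl member's reaction runs forwards and the acetoxy member's backwards.

From M06-2X/def2-TZVP to ωB97M-V/def2-TZVP, +0.8 kcal/mol is the shift of the acetoxy member's reaction energy and +1.1 kcal/mol that of the methoxycarbonyl member's; the difference between the two changes by 0.3 kcal/mol, from +10.9 kcal/mol to +11.2 kcal/mol.

From 242 reactions of this class 263 pairs were formed and counted: one reaction energy shifts by 1.4 kcal/mol and a pair's difference by 0.3 kcal/mol (median sizes); in eight pairs out of ten the difference changes by 0.5 kcal/mol at most; a lower member can be named at M06-2X/def2-TZVP in 221 pairs: at ωB97M-V/def2-TZVP the same member is lower in 217, the other in none, and the call is too close in 4; the pairs counted for the class include this pair.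

Looking ahead to the next pair of this class, the difference at ωB97M-V/def2-TZVP can be put equal to the one at M06-2X/def2-TZVP, a rule that is off by 0.5 kcal/mol or less eight times out of ten; of the 221 ranked pairs the ranking survives in 217; for a single reaction energy the median shift is 1.4 kcal/mol: at least twice a difference's 0.3 kcal/mol; the 0.5 kcal/mol reflects how the differences scatter, not how accurate either level is.

The rule, applied to this pair, misses by 0.3 kcal/mol, within the 0.5 kcal/mol allowed; and the acetoxy member keeps the lower reaction energy from M06-2X/def2-TZVP to ωB97M-V/def2-TZVP.

How often such an estimate holds was counted on some computed cases of the class; for further cases it may hold less often.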